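Can you walk me along this reaction, from the two starting molecules to the ring?

Gladly, and we start at the reactant end, with the labelled reaction as drawn: `[CH2:3]=[NH+:4][CH2-:5].C[C:2]#[C:7]c1ccc(Br)cc1>>C[C:2]1=[C:7](c2ccc(Br)cc2)[CH2:5][NH:4][CH2:3]1`. The left-hand partner is `[CH2:3]=[NH+:4][CH2-:5]`, a chain of three heavy atoms. C3 is a methylene end joined to N4 by a double bond. N4 stands in the middle, carries one hydrogen and bears the formal positive charge. C5 is the other methylene end, joined to N4 by a single bond, and it bears the formal negative charge. The other partner is `C[C:2]#[C:7]c1ccc(Br)cc1`. Its C2 and C7 are joined by a triple bond; C2 bears a methyl group and C7 a bromophenyl group.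

Now look across the arrow at `C[C:2]1=[C:7](c2ccc(Br)cc2)[CH2:5][NH:4][CH2:3]1`, a five-membered ring that runs through C2, C7, C5, N4 and C3. Each end of the three-atom chain meets one carbon of the triple bond: C3 meets C2, and C5 meets C7. Two bonds form, C3-C2 and C5-C7. In the drawing, C3-N4 drops to a single bond and C2-C7 drops to a double bond, the one double bond of the ring. N4 is left with two single bonds to carbon and its hydrogen. The formal charges on N4 and C5 are gone, and the methyl group and the bromophenyl group stand where they stood. The step drawn here, read from left to right, is a 1,3-dipolar cycloaddition of an azomethine ylide to an alkyne.

Before we walk the path, a word on the numbers: what follows is electronic energy at B3LYP-D3(BJ)/def2-SVP in the gas phase, with each barrier counted from the complex of the two partners, wherever nothing else is named. Also, charges are IAO charges and bond orders are Wiberg bond orders in the IAO basis.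

The atoms to watch are the two pairs that the ring must join, C3 with C2 and C5 with C7. 26% into the stretch of the path in which the bonds change, the electronic energy at B3LYP-D3(BJ)/def2-SVP in the gas phase stands at 4.2 kcal/mol above the complex of the two partners; C3-C2 is 2.42 Å long (bond order 0.22), C5-C7 is 2.62 Å long (0.15).

Where does the transition state lie? The transition state comes at 27% of the stretch of the path in which the bonds change.

How far have the two forming bonds come there? The two forming bonds have made 19% of their change in bond order at the transition state, on average: by that measure (under 40% early, over 60% late) it is early; where it lies on the way, in per cent of the stretch, is another measure.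

How high is the barrier? The climb comes out as a barrier of 4.3 kcal/mol in electronic energy above the complex of the two partners at B3LYP-D3(BJ)/def2-SVP in the gas phase. Beside it stands a barrier of 5.6 kcal/mol in electronic energy above the complex of the two partners at ωB97M-V/def2-TZVP//B3LYP-D3(BJ)/def2-SVP in the gas phase.

The path has a single stage.

Turn once more to C3-C2 and C5-C7. 97% into the stretch of the path in which the bonds change, the electronic energy at B3LYP-D3(BJ)/def2-SVP in the gas phase stands at 55.8 kcal/mol below the complex of the two partners; C3-C2 is 1.56 Å long (bond order 0.96), C5-C7 is 1.67 Å long (0.91). At 97% of that stretch the path is not yet at its end: the energy there lies 19.9 kcal/mol above the minimum at the product end of the path. The step as a whole carries a reaction energy of -75.7 kcal/mol in electronic energy between the minima at the two ends of the path at B3LYP-D3(BJ)/def2-SVP in the gas phase.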